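`C=C/[CH:5]=[N+:9](\C)[CH2-:1].CS[C:7]#[C:3]C`

Five atoms, C1, N9, C5, C7 and C3, make up the ring in which the bonds change, and the reaction as drawn holds all of them: `C=C/[CH:5]=[N+:9](\C)[CH2-:1].CS[C:7]#[C:3]C>>C=C[C@H:5]1[N:9](C)[CH2:1][C:3](C)=[C:7]1SC`.

As drawn, from left to right, this step is a 1,3-dipolar cycloaddition of an azomethine ylide to an alkyne.

What are the two molecules that meet? One is `C=C/[CH:5]=[N+:9](/[CH2-:1])C`, the azomethine ylide. C1 is its methylene end and carries a formal negative charge, N9 carries a formal positive charge and a methyl group, and C5 carries a hydrogen and a vinyl group. The other is `C[C:3]#[C:7]SC`, the alkyne, whose triple bond joins C7 and C3. C7 carries a methylthio group and C3 a methyl group.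

What stands on the product side? One molecule, `C=C[C@@H]1C(SC)=C(C)CN1C`, with a five-membered ring that holds one nitrogen.

Which bonds are new? C5-C7 forms and C1-C3 forms, and each joins a carbon of the ylide to a carbon of the alkyne.

Which bonds are gone? No bond breaks as drawn. C5-N9 drops to a single bond, and C7-C3 drops to a double bond.

What else differs at the reacting atoms? The formal charges of N9 and C1 are gone, and C5 is drawn as a stereocentre.

A reaction energy here is the product side's energy less the reactant side's, taken between the separate, relaxed molecules of the two sides; the level is B3LYP-D3(BJ)/def2-SVP in the gas phase, for geometries and harmonic frequencies too; in this class two molecules become one.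

The correction of this step is +4.6 kcal/mol: its reaction energy is -78.1 kcal/mol in electronic energy and -73.5 kcal/mol with zero-point energy.

Every vibration keeps some energy even at absolute zero, its zero-point energy; one molecule made from two has more vibrations than the two had together.

Over all 22,029 computed steps in which two molecules become one, whatever their class, none larger than 28 non-hydrogen atoms, the middle one of the corrections is +4.5 kcal/mol; four in five stay between +3.4 kcal/mol and +5.6 kcal/mol; for a similar step of a class not counted here: add 4.5 kcal/mol to its electronic reaction energy; margin 1.1 kcal/mol. That count is mostly of cycloadditions, though, and a whole class of any kind can lie outside its margin.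

Within the class, over 482 counted steps, the correction has its median at +4.8 kcal/mol; +4.2 kcal/mol to +5.8 kcal/mol holds four of five; the step told here stands inside that range.

For a further step of the class: add 4.8 kcal/mol to its electronic reaction energy to obtain the one with zero-point energy; margin 1.0 kcal/mol (how far that range reaches from its median); the margins told here describe the correction's spread, not the reaction energy's accuracy.

For this step the coarser estimate is -73.6 kcal/mol, the computed value -73.5 kcal/mol: 0.1 kcal/mol away, inside the coarser rule's margin of 1.1 kcal/mol.

With the class's median instead, -78.1 kcal/mol plus 4.8 kcal/mol makes -73.3 kcal/mol, 0.2 kcal/mol away from the computed -73.5 kcal/mol, inside the class's margin of 1.0 kcal/mol; of the two the rule by the count of molecules lands nearer.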